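`CC[C:2](=[O:9])/[CH:3]=[C:7](/C)[O:4][C:5](=O)c1ccc(Cl)cc1>>CC/[C:2]([O:9][C:5](=O)c1ccc(Cl)cc1)=[CH:3]/[C:7](C)=[O:4]`

`CC[C:2](=[O:9])/[CH:3]=[C:7](/C)[O:4][C:5](=O)C1CCC1>>CC/[C:2]([O:9][C:5](=O)C1CCC1)=[CH:3]/[C:7](C)=[O:4]`

Read from left to right, both reactions drawn here are of one class: each is a 1,5-shift of an acyl group between the two oxygens of an enol ester of a 1,3-dicarbonyl compound.

What stays the same in the 4-chlorophenyl member and the cyclobutyl member: the whole reacting frame. Each reactant is built on a chain of six carbons. Start at the ethyl group, which sits on C2, a ketone carbon carrying O9. Then comes C3, a vinyl carbon with one hydrogen, double-bonded to C7. C7 carries a methyl group and O4, the enol oxygen. O4 ties the chain to C5, the carbonyl carbon of the ester.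

Bond changes as drawn, identical in both: O9-C5 forms and O4-C5 breaks. Along the chain, C2-C3 rises to a double bond and C7-O4 rises to a double bond, while O9-C2 drops to a single bond and C3-C7 drops to a single bond. C5 keeps its own carbonyl oxygen.

The one group that differs sits directly on C5, the carbon where one bond forms and another breaks: a 4-chlorophenyl group in the 4-chlorophenyl member, a cyclobutyl group in the cyclobutyl member. The first is a benzene ring with chlorine on the carbon opposite the point of attachment. The second is a saturated ring of four carbons, attached through one of them.

Each product is again an enol ester, an isomer of its reactant. The ester now stands on O9 at the ethyl end of the chain, and C7 is a ketone carbon bearing O4 and the methyl group.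

The zero of both barriers is the reactant at its lowest located minimum; the numbers compared are electronic energies in the gas phase; gaps of 1.0 kcal/mol or less are left uncalled; each structure is the one optimised at B3LYP-D3(BJ)/def2-SVP, whatever the level of its energy.

At B3LYP-D3(BJ)/def2-SVP the barrier is 15.4 kcal/mol for the 4-chlorophenyl member and 13.0 kcal/mol for the cyclobutyl member; between the two lies a gap of 2.4 kcal/mol, the cyclobutyl member being the lower.

At B3LYP-D3(BJ)/def2-TZVP the calculation gives 15.1 kcal/mol for the 4-chlorophenyl member and 12.2 kcal/mol for the cyclobutyl member; between the two lies a gap of 2.9 kcal/mol, the cyclobutyl member being the lower.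

Going from B3LYP-D3(BJ)/def2-SVP to B3LYP-D3(BJ)/def2-TZVP, the barrier of the 4-chlorophenyl member moves by -0.3 kcal/mol, that of the cyclobutyl member by -0.8 kcal/mol; the cyclobutyl member's barrier less the 4-chlorophenyl member's makes a gap of -2.4 kcal/mol before the change and of -2.9 kcal/mol after, a move of 0.5 kcal/mol.

Taking the counted pairs of the class together, 311 pairs of 235 reactions, a barrier's move has a median size of 0.3 kcal/mol, a gap's move one of 0.3 kcal/mol, and eight of ten gaps move by no more than 0.7 kcal/mol; where the gap is called at B3LYP-D3(BJ)/def2-SVP, in 175 pairs, the order holds at B3LYP-D3(BJ)/def2-TZVP in 144, turns in none and is too close to call in 31; this pair is one of those counted.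

If a further pair of this class is in question, take the gap at B3LYP-D3(BJ)/def2-SVP as the estimate of the gap at B3LYP-D3(BJ)/def2-TZVP, usually to within 0.7 kcal/mol; a single barrier moves no further here than a gap: 0.3 kcal/mol in the median against 0.3 kcal/mol; these numbers leave aside how near either level comes to the truth.

Worked on this pair: a move of 0.5 kcal/mol, within the 0.7 kcal/mol that eight of ten keep; the order of the two holds, with the cyclobutyl member the lower at B3LYP-D3(BJ)/def2-SVP as at B3LYP-D3(BJ)/def2-TZVP.

How often such an estimate holds was counted on some computed cases of the class; for further cases it may hold less often.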